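Two bonds have to be made in `COC(=O)Oc1cccc([C:7]#[N+:3][S-:2])c1.Cl[C:9]#[CH:1]>>COC(=O)Oc1cccc(-[c:7]2[n:3][s:2][c:9](Cl)[cH:1]2)c1`: C7-C1 and S2-C9. None has to be broken outright.

As drawn, from left to right, this step is a 1,3-dipolar cycloaddition of a nitrile sulfide to an alkyne.

What is the molecule on the left? It is a benzene ring with two groups in a meta relation: a methyl carbonate, joined through oxygen, and the nitrile sulfide unit, joined through C7. In that unit C7 carries a triple bond to N3, and N3 is joined to S2. The drawing puts a positive formal charge on N3 and a negative one on S2.

And its partner? The second molecule, `[CH:1]#[C:9]Cl`, is chloroacetylene, a two-carbon alkyne with its triple bond between C1 and C9. C9 bears the chlorine, and C1 bears the hydrogen.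

What stands on the right? It is one molecule with no formal charges, `COC(=O)Oc1cccc(-[c:7]2[cH:1][c:9](Cl)[s:2][n:3]2)c1`, an isothiazole with an aryl group and a chlorine on its ring. The five-membered ring runs C7, N3, S2, C9, C1 and back to C7.

What has become of the two triple bonds? C7-N3 is drawn triple on the left and double in the ring. C1-C9 is likewise drawn triple on the left and double in the ring.

Which atom meets which? C1, with its hydrogen, is the carbon joined to C7, the ring atom that bears the aryl group. C9, with its chlorine, is the carbon joined to S2, which has N3 as its other neighbour.

All energies are electronic energies in the gas phase; by reaction energy is meant the difference between the separate, relaxed molecules of the two sides; one set of geometries, optimised at B3LYP-D3(BJ)/def2-SVP, serves both levels. From B3LYP-D3(BJ)/def2-SVP to B3LYP-D3(BJ)/def2-TZVP this step's reaction energy goes from -84.9 kcal/mol to -82.3 kcal/mol: a shift of +2.6 kcal/mol. Among the 396 steps counted for this class, shifts run from +1.8 kcal/mol to +4.3 kcal/mol in eight cases of ten, with a median of +3.0 kcal/mol; this step is among those counted and lies inside that span. With a further step of this class in hand, add 3.0 kcal/mol to the value at B3LYP-D3(BJ)/def2-SVP, and the result estimates its reaction energy at B3LYP-D3(BJ)/def2-TZVP; the margin is 1.3 kcal/mol (how far the span above reaches from its median); the margin is on the shift between the two levels alone, not on how accurate either level is. Applied to this step, the rule turns -84.9 kcal/mol into -81.9 kcal/mol (plus 3.0 kcal/mol); the calculation at B3LYP-D3(BJ)/def2-TZVP has -82.3 kcal/mol; 0.4 kcal/mol apart, inside the margin.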